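`C[Se][C@H]1C[C@@H:4]2[CH:8]=[N:9][C@@:3]1(c1ccccc1)[N:6]=[N:7]2`

C3 carries the phenyl group and is bonded to N6, to N9 and to the ring carbon that holds the methylselanyl group. C4 carries one hydrogen and is bonded to N7, to C8 and to a methylene carbon. N6 and N7 share a double bond, as do C8 and N9, so three two-atom bridges span C3 and C4.

What happens to this bicycle? The step as drawn is `C[Se][C@H]1C[C@@H:4]2[CH:8]=[N:9][C@@:3]1(c1ccccc1)[N:6]=[N:7]2>>C[Se][C@H]1C[CH:4]=[CH:8][N:9]=[C:3]1c1ccccc1.[N:7]#[N:6]`.

The step drawn here, read from left to right, is a retro-Diels-Alder loss of dinitrogen from the bicyclic adduct of an azine and an alkene.

C3-N6 and N7-C4 break. C3-N9 rises to a double bond and C4-C8 rises to a double bond, while C8-N9 drops to a single bond. Dinitrogen leaves, and a six-membered ring remains.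

How high should the climb be? The forecaster reasoned that the nitrogen bridge was weak and that the departing dinitrogen was the most stable diatomic. It expected the phenyl group on C3 to delocalize any partial radical or charge character at that bridgehead. The forecaster argued that the imine bridge would pull the forming pi system into conjugation. It concluded that the barrier would lie clearly below that of a saturated diazene bicycle.

How much energy should the step release? The forecaster reasoned that two sigma bonds would give way to a nitrogen-nitrogen triple bond and two conjugated pi bonds. It expected a strongly downhill step. Since the product would be only a dihydropyridine, the release should stop short of the very largest values.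

So how high is the saddle point? Energies are given in electronic energy at ωB97M-V/def2-TZVP//B3LYP-D3(BJ)/def2-SVP in the gas phase, unless something else is named, and a barrier is counted from the reactant at its lowest located minimum. The calculation gives a barrier of 13.0 kcal/mol in electronic energy above the reactant at its lowest located minimum at ωB97M-V/def2-TZVP//B3LYP-D3(BJ)/def2-SVP in the gas phase. The blind forecast of 26.0 kcal/mol for the barrier in electronic energy above the reactant at its lowest located minimum at ωB97M-V/def2-TZVP//B3LYP-D3(BJ)/def2-SVP in the gas phase came out 13.0 kcal/mol too high.

Is there a second place to start the count? The path has a starting point of its own. From it comes a barrier of 12.0 kcal/mol in electronic energy above the minimum at the reactant end of the path at ωB97M-V/def2-TZVP//B3LYP-D3(BJ)/def2-SVP in the gas phase.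

What do other levels give on the same structures? On the geometries optimised at B3LYP-D3(BJ)/def2-SVP, the saddle point's and those of the minima on both sides, the barrier in electronic energy above the reactant at its lowest located minimum in the gas phase comes to 10.2 kcal/mol at B3LYP-D3(BJ)/def2-SVP, 9.8 kcal/mol at B3LYP-D3(BJ)/6-31G(d), 11.6 kcal/mol at M06-2X/def2-TZVP, 13.6 kcal/mol at PBE0-D3(BJ)/def2-SVP and 13.0 kcal/mol at ωB97M-V/def2-TZVP. Each of these can be set beside the level of the geometries. Set against B3LYP-D3(BJ)/def2-SVP, B3LYP-D3(BJ)/6-31G(d)//B3LYP-D3(BJ)/def2-SVP moves the barrier, counted from the reactant at its lowest located minimum, by 0.4 kcal/mol, which counts as about the same, both in electronic energy in the gas phase. In the same way, set against B3LYP-D3(BJ)/def2-SVP, M06-2X/def2-TZVP//B3LYP-D3(BJ)/def2-SVP raises the barrier, counted from the reactant at its lowest located minimum, by 1.4 kcal/mol, both in electronic energy in the gas phase. The remaining comparison is this one: set against B3LYP-D3(BJ)/def2-SVP, PBE0-D3(BJ)/def2-SVP//B3LYP-D3(BJ)/def2-SVP raises the barrier, counted from the reactant at its lowest located minimum, by 3.4 kcal/mol, both in electronic energy in the gas phase.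

Does a continuum solvent move the barrier? Going from the gas phase to a conductor-like polarizable continuum model of toluene at B3LYP-D3(BJ)/def2-SVP, in electronic energy, moves the barrier, counted from the reactant at its lowest located minimum, by 0.2 kcal/mol, which counts as about the same, and going from the gas phase to the SMD (solvation model based on density) continuum model of toluene at B3LYP-D3(BJ)/def2-SVP, in electronic energy, moves the barrier, counted from the reactant at its lowest located minimum, by 0.6 kcal/mol, which counts as about the same. Going from the gas phase to a conductor-like polarizable continuum model of acetonitrile at B3LYP-D3(BJ)/def2-SVP, in electronic energy, moves the barrier, counted from the reactant at its lowest located minimum, by 0.3 kcal/mol, which counts as about the same, and going from the gas phase to the SMD (solvation model based on density) continuum model of acetonitrile at B3LYP-D3(BJ)/def2-SVP, in electronic energy, moves the barrier, counted from the reactant at its lowest located minimum, by 0.9 kcal/mol, which counts as about the same.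

Where does the step lead? The path has a reaction energy of -35.7 kcal/mol in electronic energy between the minima at the two ends of the path at B3LYP-D3(BJ)/def2-SVP in the gas phase. It also has a reaction energy of -36.5 kcal/mol in electronic energy between the minima at the two ends of the path at ωB97M-V/def2-TZVP//B3LYP-D3(BJ)/def2-SVP in the gas phase. The step ends with a reaction energy of -39.4 kcal/mol in electronic energy between the separate, relaxed molecules of the two sides at ωB97M-V/def2-TZVP//B3LYP-D3(BJ)/def2-SVP in the gas phase. The blind forecast of -38.0 kcal/mol for the reaction energy in electronic energy between the separate, relaxed molecules of the two sides at ωB97M-V/def2-TZVP//B3LYP-D3(BJ)/def2-SVP in the gas phase came out 1.4 kcal/mol too high, which counts as a hit.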